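Which bonds change in the step `C[C@H:4](O)[N+:9]([O-:8])=[CH2:3]>>C[CH:4](O)[O:8][N:9]=[CH2:3]`, and where does its barrier stand among the steps classed with it? C4 in `[CH2:3]=[N+:9]([O-:8])[C@H:4](C)O` bears a methyl group, a hydroxyl group and one hydrogen, and its fourth bond goes to N9. N9 carries a formal positive charge, a single bond to O8, which has a formal negative charge, and a double bond to the methylene end C3, and this makes the reactant a nitrone. The steps classed with this one are steps that start from one molecule, taken from a public data set and computed anew; they share one pattern of bonds with it: a carbon-oxygen bond forms and a carbon-nitrogen bond breaks. The sorting looks at the changing bonds and at which of them share an atom, at nothing beyond in the molecule; the members hold up to 10 non-hydrogen atoms. Reactant and product have the same atoms, so the step is an isomerisation. Here C4-O8 forms and C4-N9 breaks. C4 is the atom that these two bonds share, and O8 and N9 are bonded to each other in the reactant, so C4 passes between two neighbouring atoms. New in the product `[CH2:3]=[N:9][O:8][CH:4](C)O`, an oxime ether, is the link from C4 to O8: O8 now joins C4 to N9, and neither O8 nor N9 has a formal charge. C4 now bears two oxygen atoms, O8 and the hydroxyl oxygen. It is drawn with a defined configuration in the reactant and with none in the product. Geometries from B3LYP-D3(BJ)/def2-SVP; on them electronic energies in the gas phase, barriers from the minimum at the reactant end of the path. From B3LYP/def2-SVP to B3LYP-D3(BJ)/def2-SVP this step's barrier goes from 59.1 kcal/mol to 59.4 kcal/mol: by +0.3 kcal/mol. In its class, 145 steps computed alike, the same change comes to +0.8 kcal/mol in the median and to between +0.2 kcal/mol and +1.2 kcal/mol in eight of ten: this step lies inside that span. The barrier at B3LYP-D3(BJ)/def2-SVP of a next step computed alike is estimated by its barrier at B3LYP/def2-SVP with the class's median added, give or take 0.6 kcal/mol: eight of ten or more of the counted steps lay inside. If nothing is added, this step's barrier at B3LYP/def2-SVP is 0.3 kcal/mol off the one at B3LYP-D3(BJ)/def2-SVP; the class's median added gives a sum of 59.9 kcal/mol, 0.5 kcal/mol away: within the allowance; for this one step adding the median widens the miss. The 145 steps counted include this step.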